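How high does the barrier lie? I turn to the drawings for an answer.

The neural network potential OrbMol v2 supplied both energies and geometries.

I begin with `c1(Cl)ccc(-c2c(cc(C#N)[c:4](n2)[NH:2][C:1](=[O:5])C(C)(C)C)-c2ccc(Cl)cc2)c(c1)Cl`, case A. Its carbonyl carbon C1 carries O5 and a tert-butyl group, and N2 carries H2 and a pyridine ring through C4. That ring has the ring nitrogen on one flank of C4 and a cyano group beside it on the other, and two chlorophenyl rings sit farther along.

Next I take `C1C[C@H](NC(=O)OCc2nn(cn2)C)c2c(n([c:6]([C:7]([NH:9][c:8]3ccc(c(c3)Cl)F)=[O:11])c12)C)Cl`, case B. Here C7 carries O11 and joins C6 of a methylated pyrrole ring, which also bears a chlorine and is fused to a carbocycle. N9 carries H9 and, through C8, a phenyl ring with chlorine and fluorine on it.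

Then I take `c1(Cc2c3CCCCc3s[c:16]2[NH:12][C:15]([CH2:17]Cl)=[O:14])nnc(S)n1N`, case C. Here C15 carries O14 and the chloromethyl carbon C17, and N12 carries H12 and C16 of a thiophene ring. That ring is fused to a carbocycle, and a methylene links it to a triazole bearing amino and thiol groups.

Each shows a turn around the carbon-nitrogen bond in an N-aryl amide.

I find the axes at C1-N2, C7-N9 and C15-N12.

These molecules differ in more than the groups beside the axis.

How do the barriers rank? I trace each path in turn.

The side of O5 of case A is held by C4 at the outset and by H2 at the finish. C1-N2 of case A moves from 1.40 Å through 1.46 Å at the top to 1.41 Å. N2-C4 of case A turns as well on the way.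

At the outset C8 of case B stands on the side of O11, and at the finish H9 does. At the top C7-N9 of case B comes to 1.45 Å; it is 1.37 Å at the outset and 1.38 Å at the finish. The group joined through C6-C7 of case B turns as well. A turn about N9-C8 of case B comes with the motion.

The side of O14 of case C is held by C16 at the outset and by H12 at the finish. At the top C15-N12 of case C comes to 1.44 Å; it is 1.36 Å at the outset and 1.37 Å at the finish. A turn about C16-N12 of case C comes with the motion. The group joined through C15-C17 of case C turns as well.

OrbMol v2 was built to copy ωB97M-V/def2-TZVPD.

I now turn to the energies.

The zero is the starting minimum, in gas-phase electronic energy.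

I find a 6.6 kcal/mol barrier for case A.

One starting conformer of each molecule was followed.

The end of case A lies 2.3 kcal/mol above the start. Next comes a climb of 12.1 kcal/mol to the saddle point for case B. The step of case B ends 2.9 kcal/mol above its start. Last I reach a barrier of 17.8 kcal/mol for case C.

One transition state was found in each molecule, and others may exist.

The step of case C ends 3.8 kcal/mol above its start.

The barriers rise in the order case A, case B, case C.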